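`[CH:8]#[N+:1][O-:9].COC(=O)[C:6]#[C:3]C(F)(F)F`

The alkyne carbons that react bear one group each, a methyl ester group on C6 and a trifluoromethyl group on C3, and the nitrile oxide carbon C8 bears one hydrogen: `[CH:8]#[N+:1][O-:9].COC(=O)[C:6]#[C:3]C(F)(F)F>>COC(=O)[c:6]1[o:9][n:1][cH:8][c:3]1C(F)(F)F`. The step drawn here, read from left to right, is a 1,3-dipolar cycloaddition of a nitrile oxide to an alkyne. The left side holds two separate molecules. In the nitrile oxide `[CH:8]#[N+:1][O-:9]`, three heavy atoms form a chain in which C8 is triply bonded to N1 and N1 is singly bonded to O9, with a formal positive charge on N1 and a formal negative charge on O9. The alkyne `COC(=O)[C:6]#[C:3]C(F)(F)F` has its triple bond between C3 and C6. The right side holds one molecule, `COC(=O)[c:6]1[o:9][n:1][cH:8][c:3]1C(F)(F)F`, with a five-membered ring of O9, N1, C8, C3 and C6 and no formal charges. Two bonds are new there: C8-C3 forms between the nitrile oxide carbon and the alkyne carbon bearing the trifluoromethyl group, and O9-C6 forms between the oxygen and the alkyne carbon bearing the ester group. No bond is gone entirely: C8-N1 and C3-C6, triple on the left, are double bonds in the ring as drawn. Both levels are run on one set of geometries, from B3LYP-D3(BJ)/def2-SVP; each reaction energy is taken between the separate, relaxed molecules of the two sides; electronic energies in the gas phase are used throughout. This step's reaction energy is -81.4 kcal/mol at B3LYP/def2-SVP and -87.0 kcal/mol at B3LYP-D3(BJ)/def2-SVP; that is a shift of -5.6 kcal/mol. Over 231 counted steps of this class, the same change of level shifts the reaction energy by -7.0 kcal/mol in the median, by -8.5 kcal/mol to -5.4 kcal/mol in eight of ten; this step, one of those counted, lies inside that span. For a further step in this class, the class's rule gives that step's reaction energy at B3LYP-D3(BJ)/def2-SVP as the one at B3LYP/def2-SVP less 7.0 kcal/mol, allowing 1.6 kcal/mol, as far as that span reaches from the median; the margin tells how well the one level can stand in for the other in this class, not how accurate either is. On this step: -81.4 kcal/mol less 7.0 kcal/mol gives -88.4 kcal/mol; at B3LYP-D3(BJ)/def2-SVP the calculation gives -87.0 kcal/mol, 1.4 kcal/mol away, inside the margin.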